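`C[S@@:3](=[N:1]C(=O)c1ccco1)[C:5](C)(C)[CH3:4]`

The bonds to make and break here are H4-N1, H4-C4 and C5-S3, in this reaction: `C[S@@:3](=[N:1]C(=O)c1ccco1)[C:5](C)(C)[CH3:4]>>C[S:3][NH:1]C(=O)c1ccco1.C[C:5](C)=[CH2:4]`. As drawn, from left to right, this step is a syn elimination of a sulfilimine over five centres, the nitrogen taking the beta hydrogen, giving an alkene and a sulfenamide. On the left stands one molecule, the sulfilimine. S3 carries a methyl group, a tert-butyl group bound through C5, and a double bond to N1, and it is drawn with a defined configuration. N1 carries an acyl group: a carbonyl joined to a furan ring at the ring carbon next to the ring oxygen. C5 bears S3, C4 and two further methyl groups. C4 is itself a methyl carbon, and H4 is one of its three hydrogens. On the right stand two molecules. The sulfenamide has S3 between a methyl group and N1, with a single link from sulfur to nitrogen and no configuration marked at sulfur. N1 in this product is bound to S3, the acyl carbon and H4. The other product is isobutene, in which C5 bears two methyl groups and C4 is a methylene end. H4-N1 is the new bond, as H4 passes from C4 to N1. H4-C4 breaks, and C5-S3 breaks as well, which parts the tert-butyl carbons from sulfur. C4-C5 rises to a double bond. The energies are electronic, in the gas phase; the geometries come from B3LYP-D3(BJ)/def2-SVP and stay the same at both levels; by reaction energy is meant the difference between the separate, relaxed molecules of the two sides. From B3LYP-D3(BJ)/def2-SVP to B3LYP-D3(BJ)/def2-TZVP this step's reaction energy goes from -4.3 kcal/mol to -1.8 kcal/mol; the shift is +2.5 kcal/mol. Among the 95 steps counted for this class, the shift has a median of +3.6 kcal/mol, eight of ten from +2.5 kcal/mol to +4.8 kcal/mol; this step, one of those counted, lies at the lower end of that span. With a further step of this class in hand, add 3.6 kcal/mol to its reaction energy at B3LYP-D3(BJ)/def2-SVP to estimate the one at B3LYP-D3(BJ)/def2-TZVP; 1.2 kcal/mol is the margin (how far that span reaches from its median); it is the shift's spread that the margin measures: how near either level comes to the true value is another matter. On this step: -4.3 kcal/mol plus 3.6 kcal/mol gives -0.7 kcal/mol; the value computed at B3LYP-D3(BJ)/def2-TZVP is -1.8 kcal/mol; the difference, 1.1 kcal/mol, is inside the margin; if the 3.6 kcal/mol is left out, the gap comes to 2.5 kcal/mol.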